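Student: How do I read this step from its drawing, and what can be said about its barrier?

Tutor: Start with the groups on the reacting atoms in `CC(C)(C)[c:6]1[n:9][n:4](C)[c:8](=O)[o:1]1>>CC(C)(C)[C:6]#[N+:9][N-:4]C.O=[C:8]=[O:1]`. A tert-butyl group sits on C6, a methyl group sits on N4, and C8 carries a carbonyl oxygen. As drawn, from left to right, this step is a loss of carbon dioxide from a 1,3,4-oxadiazol-2(3H)-one to a nitrile imine. The reactant `C[n:4]1[n:9][c:6](C(C)(C)C)[o:1][c:8]1=O` is a five-membered ring of O1, C6, N9, N4 and C8, with the two nitrogens adjacent and C8 lying between N4 and O1. Two bonds break, C6-O1 and N4-C8, and both are ring bonds. The ring is cut into two fragments. One fragment, `C[N-:4][N+:9]#[C:6]C(C)(C)C`, is an open chain in which C6-N9 is a triple bond, N9 bears a formal positive charge and N4 bears a formal negative charge. The other, `O=[C:8]=[O:1]`, is carbon dioxide, built from C8, O1 and the carbonyl oxygen. C8-O1 rises to a double bond.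

The level is B3LYP-D3(BJ)/def2-SVP throughout, and the kind of energy is electronic; a solvent model enters by single points alone, on the geometries optimised in the gas phase; a barrier is counted from the reactant at its lowest located minimum. This step's barrier is 53.4 kcal/mol in the gas phase and 51.0 kcal/mol in a conductor-like polarizable continuum model of toluene; the shift with the change of medium is -2.4 kcal/mol. In the class as counted, 111 steps, a median shift of -2.1 kcal/mol is found, and a span of -2.8 kcal/mol to -1.4 kcal/mol for eight of ten; this step is one of the counted; it lies within that span. For a further step that belongs to this class, take 2.1 kcal/mol off the value in the gas phase, and the result estimates that step's barrier in the conductor-like model of toluene; the margin that goes with the estimate is 0.7 kcal/mol (so far does the span reach from its median); the margin is on the shift alone, not on how true the continuum model is. This step's barrier by the rule is 53.4 kcal/mol less 2.1 kcal/mol, which is 51.3 kcal/mol, beside 51.0 kcal/mol computed in the conductor-like model of toluene, and that leaves 0.3 kcal/mol, inside the margin; had nothing been taken off, 2.4 kcal/mol would lie between the two.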